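Which bonds change in this step, and what margin do I keep on a further step like it?

Start with the boron reagent, `C1CO[B:3]([CH2:9][C:1]#[CH:5])O1`. B3 carries two ring oxygens and the methylene carbon C9, and a two-carbon bridge between those oxygens closes a five-membered ring. C9 is joined to C1, and C1 is joined by a triple bond to the terminal C5, which bears one hydrogen. The second molecule is an aldehyde, `C[CH:4]=[O:2]`, in which C4 bears a methyl group and a hydrogen and is double-bonded to O2. The product side is one molecule, `C[C@H:4]([CH:5]=[C:1]=[CH2:9])[O:2][B:3]1OCCO1`.

As drawn, from left to right, this step is a propargylboration of an aldehyde, in which the far end of the triple bond takes the carbonyl carbon over a ring of six.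

On the product side two bonds are new, C5-C4 and B3-O2, and C9-B3 is gone. O2-C4 drops to a single bond. C1-C9 rises to a double bond. C5-C1, triple on the reactant side, is double on the product side. C5, C1 and C9 now make up an allene unit, with a methylene end at C9 and one hydrogen on C5. C4 carries its methyl group, its hydrogen, O2 and C5, and is drawn as a stereocentre of one configuration. B3 carries three oxygens: O2 and the two of its ring.

Each reaction energy is taken between the separate, relaxed molecules of the two sides; electronic energies in the gas phase are used throughout; one set of geometries, optimised at B3LYP-D3(BJ)/def2-SVP, serves both levels.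

This step's reaction energy reads -45.6 kcal/mol at B3LYP-D3(BJ)/def2-SVP and -40.8 kcal/mol at B3LYP-D3(BJ)/def2-TZVP; that is a shift of +4.8 kcal/mol.

Among the 34 steps counted for this class, shifts run from +4.8 kcal/mol to +6.3 kcal/mol in eight cases of ten, with a median of +5.3 kcal/mol; this step, one of those counted, lies at the lower end of that span.

As to a further step of the class, add 5.3 kcal/mol to the value at B3LYP-D3(BJ)/def2-SVP, and the result estimates that step's reaction energy at B3LYP-D3(BJ)/def2-TZVP, allowing 1.0 kcal/mol, that span's farthest reach from its median; what the margin covers is the shift's spread among the counted steps, not the error of either level.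

This step by the rule: -45.6 kcal/mol plus 5.3 kcal/mol comes to -40.3 kcal/mol; the value computed at B3LYP-D3(BJ)/def2-TZVP is -40.8 kcal/mol, 0.5 kcal/mol away, inside the margin.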